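`C[C:7](C)=[S+:8][O-:9].C[C:3]#[C:2]C`

The forecaster thought of a cycloaddition on seeing the two structures: a three-atom dipole adding across a triple bond. As drawn, C7 carries a double bond to S8, which bears a formal positive charge, and S8 is bonded to O9, which bears a formal negative charge. Partner A is `C[C:7](C)=[S+:8][O-:9]`, which bears C7, S8 and O9, and partner B is `C[C:3]#[C:2]C`, which bears C2 and C3. Partner A has two methyl groups on C7, and partner B has one methyl group on each of C2 and C3. In the product C7 is bonded to C3 and O9 to C2, so a ring of five atoms closes through C7, S8, O9, C2 and C3. Two bonds form, C7-C3 and O9-C2. C7-S8 drops to a single bond. C3-C2 is drawn as a triple bond in partner B and as a double bond in the product.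

The forecaster reasoned that partner B would be an unactivated, mildly electron-rich alkyne. It should approach through its filled pi orbital toward the empty orbital of partner A. That empty orbital was expected to be concentrated on the carbon end attached to the cationic sulfur. The forecaster concluded that the carbon-carbon bond should be the more advanced of the two at the transition state, with the oxygen-carbon bond the longer one. The forecaster judged that partner A would be a weak dipole and that an alkyne would be a poorer partner than an alkene. The forecaster reasoned that the methyl groups would add to the cost of the carbon-carbon bond. Bringing two molecules together was also expected to cost a large entropy term at room temperature. From these costs the forecaster inferred a figure for the free-energy barrier. The forecaster assumed that the reaction would release energy as two sigma bonds replaced pi bonds, and that the transition state would be central with both forming bonds still long. The forecaster inferred from this a value for each of the two lengths.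

The calculation locates a saddle point with a single imaginary frequency of 432i cm-1, and the path runs in one stage. How long are the two new bonds at that saddle point? The optimised structure has C7-C3 measuring 2.25 Å at the transition state. The forecast of 2.20 Å for C7-C3 is 0.05 Å shorter than the calculated value and counts as a hit. The bond is completed with C7-C3 measuring 1.53 Å at the product end of the path. The other new bond shows O9-C2 measuring 2.16 Å at the transition state. The forecast of 2.35 Å for O9-C2 is 0.19 Å longer than the calculated value. The forecast that the oxygen-carbon bond would be the longer of the two at the transition state does not hold. The ring then closes with O9-C2 measuring 1.37 Å at the product end of the path.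

For the bonds and atoms, charges are IAO charges and bond orders are Wiberg bond orders in the IAO basis, at B3LYP-D3(BJ)/def2-SVP. How far have the bonds come at the saddle point? The two forming bonds carry a C7-C3 bond order of 0.33 at the transition state and an O9-C2 bond order of 0.29. The bonds already present stand at a C3-C2 bond order of 2.40, a C7-S8 bond order of 1.28 and an S8-O9 bond order of 1.13. Of the stretching of the two forming bonds in the imaginary mode, C7-C3 makes up 59%. C7-C3 stands at 34% of its change in bond order at the transition state, and O9-C2 stands at 27% of its change in bond order. The two forming bonds have made 31% of their change in bond order on average. The blind forecast that the transition state would be central does not hold: this is an early transition state.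

Among the atoms of partner B, the calculation assigns C2 with a charge of -0.06 e at the reactant end of the path and C2 with a charge of 0.05 e at the transition state. Its neighbour has C3 with a charge of -0.08 e at the reactant end of the path and C3 with a charge of -0.10 e at the transition state. For the orbitals of the separate partners, the calculation has the HOMO of partner B at -6.8 eV at B3LYP-D3(BJ)/def2-SVP and the LUMO of partner A at -1.8 eV at B3LYP-D3(BJ)/def2-SVP. The gap from the HOMO of partner B to the LUMO of partner A at B3LYP-D3(BJ)/def2-SVP, 5.0 eV, is smaller than the gap from the HOMO of partner A to the LUMO of partner B at B3LYP-D3(BJ)/def2-SVP, 7.9 eV.

For the energies, unless something else is named, an energy here is a free energy (harmonic, 1 atm) at ωB97M-V/def2-TZVP on geometries from B3LYP-D3(BJ)/def2-SVP in the gas phase, and a barrier is counted from the separated molecules. What does it cost to reach the saddle point? The saddle point requires 16.0 kcal/mol of electronic energy to distort partner A into its transition-state shape at B3LYP-D3(BJ)/def2-SVP in the gas phase. It also requires 13.4 kcal/mol of electronic energy to distort partner B into its transition-state shape at B3LYP-D3(BJ)/def2-SVP in the gas phase. Against these stands an electronic interaction energy of -13.0 kcal/mol between the two distorted partners at the transition state at B3LYP-D3(BJ)/def2-SVP in the gas phase. The 16.0 kcal/mol of electronic energy to distort partner A, the 13.4 kcal/mol of electronic energy to distort partner B and the electronic interaction energy of -13.0 kcal/mol between them add up to the barrier of 16.4 kcal/mol in electronic energy above the separated molecules at B3LYP-D3(BJ)/def2-SVP in the gas phase. The overall step comes out with a reaction energy of -29.2 kcal/mol in free energy (harmonic, 1 atm) between the separate, relaxed molecules of the two sides at ωB97M-V/def2-TZVP//B3LYP-D3(BJ)/def2-SVP in the gas phase. Keeping the structures of the saddle point and of the minima on both sides as B3LYP-D3(BJ)/def2-SVP gave them, the barrier in free energy (harmonic, 1 atm) above the separated molecules in the gas phase is 30.9 kcal/mol at B3LYP-D3(BJ)/def2-SVP, 38.5 kcal/mol at B3LYP-D3(BJ)/def2-TZVP, 37.8 kcal/mol at ωB97X-D/6-311+G(d,p), 35.9 kcal/mol at ωB97X-D/def2-SVP and 40.5 kcal/mol at ωB97M-V/def2-TZVP. The blind forecast of 31.0 kcal/mol for the barrier in free energy (harmonic, 1 atm) above the separated molecules at ωB97M-V/def2-TZVP//B3LYP-D3(BJ)/def2-SVP in the gas phase lies 9.5 kcal/mol under the calculated value.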